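`O[CH:4]=[O:8].C[C:6](C)=[NH:7]`

The bonds to be made and the double bonds to be given up among C4, O8, C6 and N7 stand in the reaction `O[CH:4]=[O:8].C[C:6](C)=[NH:7]>>C[C:6]1(C)[O:8][CH:4](O)[NH:7]1`. Sorted by what happens to the bonds, this step stands with steps that start from two molecules, from a public data set, recomputed alike, in which likewise a carbon-nitrogen bond forms, a carbon-oxygen bond forms, a carbon-nitrogen double bond becomes a single bond and a carbon-oxygen double bond becomes a single bond. Membership goes by the changing bonds and by which of them share an atom, not by what else the molecules bear; the largest member has 9 non-hydrogen atoms. One reactant is formic acid, in which C4 carries a hydrogen and a hydroxyl group and is doubly bonded to O8. The other is acetone imine, in which C6 carries two methyl groups and is doubly bonded to N7, and N7 carries one hydrogen. O8 carries nothing beyond its bond to C4. Two bonds form, each joining one molecule to the other: N7-C4 forms between the imine nitrogen and the acid carbon, and C6-O8 forms between the imine carbon and the carbonyl oxygen. C4-O8 drops to a single bond, and C6-N7 drops to a single bond. At the saddle point the reacting atoms C4, O8, C6 and N7 form a ring of four atoms. The product is a saturated ring of four atoms, in the order C6, O8, C4, N7, with one oxygen and one nitrogen in it. C4 now bears O8, N7, the hydroxyl group and a hydrogen; C6 bears O8, N7 and the two methyl groups; N7 bears C4, C6 and its hydrogen. The geometries come from B3LYP-D3(BJ)/def2-SVP; the barriers, electronic energies in the gas phase, count from the separated molecules. This step's barrier is 45.1 kcal/mol at B3LYP-D3(BJ)/def2-SVP and 45.5 kcal/mol at ωB97M-V/def2-TZVP: it moves by +0.4 kcal/mol. Its class, 88 steps computed alike, has a median of +1.0 kcal/mol for that change, with eight of ten from -0.4 kcal/mol to +2.4 kcal/mol: this step lies inside that span. The class's median move, +1.0 kcal/mol, is smaller than the allowance, so it is the allowance that counts; the barrier at ωB97M-V/def2-TZVP of a next step computed alike is estimated by its barrier at B3LYP-D3(BJ)/def2-SVP with the class's median added, give or take 1.4 kcal/mol: eight of ten or more of the counted steps lay inside. With nothing added this step's barriers at B3LYP-D3(BJ)/def2-SVP and at ωB97M-V/def2-TZVP lie 0.4 kcal/mol apart; the sum with the median, 46.1 kcal/mol, is 0.6 kcal/mol off, within the allowance; on this step the median added makes the miss larger, not smaller. The 88 steps counted include this step.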